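Which bonds have to be made and broken to take `COC[C:4](=[CH2:2])[N-:8][N+:9]#[C:6]C>>COC[C:4]1=[N:8][N:9]=[C:6](C)[CH2:2]1` from the open chain to the ring, and what does a calculation say about its barrier?

The one bond to be made is C6-C2, and the pi bonds to be broken sit in the drawn double bond between C2 and C4 and the drawn triple bond between N9 and C6, while the atoms of each pair stay linked. As drawn, from left to right, this step is a 1,5-electrocyclisation of an N-vinyl nitrile imine.

Now read the reactant with me. It is an open chain with a formal negative charge on N8 and a formal positive charge on N9. C2 is a terminal methylene carbon, drawn with a double bond to C4. C4 carries a methoxymethyl group and is singly bonded to N8. N8 is singly bonded to N9, and N9 is drawn with a triple bond to C6, which carries a methyl group. So the chain of reacting atoms runs C2, C4, N8, N9, C6, and its two ends are C2 and C6.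

The step joins those two ends: C6-C2 forms. C4-C2 drops to a single bond and N8-C4 rises to a double bond. C6-N9, a triple bond in the reactant, is drawn as a double bond in the product. The product is a neutral five-membered ring: C2 is now a ring methylene, C4 bears the methoxymethyl group and C6 the methyl group, and the formal charges on N8 and N9 are gone.

Both barriers are electronic energies in the gas phase, counted from the reactant at its lowest located minimum, on geometries from B3LYP-D3(BJ)/def2-SVP. This step's barrier is 17.4 kcal/mol at B3LYP-D3(BJ)/def2-SVP and 14.2 kcal/mol at ωB97M-V/def2-TZVP: it moves by -3.2 kcal/mol. That move has a median of -3.4 kcal/mol in its class (100 steps computed alike) and runs from -4.6 kcal/mol to -2.9 kcal/mol in eight of ten: this step lies inside that span. A next step of this class computed alike: its barrier at B3LYP-D3(BJ)/def2-SVP plus the class's median, give or take 1.2 kcal/mol, is what to expect at ωB97M-V/def2-TZVP: it held in eight of ten or more of these steps. For this step the sum is 14.0 kcal/mol and the barrier at ωB97M-V/def2-TZVP 14.2 kcal/mol: 0.2 kcal/mol apart, within the allowance; with nothing added the two barriers lie 3.2 kcal/mol apart; this step is itself among the 100 steps counted.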